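On the left of `CC/[C:7](=[CH:3]\C)[O:5][B:2](C)C.[CH2:4]=[O:8]>>CC[C:7]([C@H:3](C)[CH2:4][O:8][B:2](C)C)=[O:5]`, C7 carries an ethyl group and O5, C3 carries a methyl group and one hydrogen, and a double bond joins C3 and C7. O5 is bonded to B2, and B2 carries two methyl groups. The other molecule on that side is formaldehyde, with two hydrogens on C4 and a double bond between C4 and O8. As drawn, from left to right, this step is an aldol addition of a boron enolate to an aldehyde over a ring of six in which boron passes from the enolate's oxygen to the aldehyde's. The ring runs C3, C4, O8, B2, O5, C7.

The right side holds one molecule, `CC[C:7](=[O:5])[C@H:3](C)[CH2:4][O:8][B:2](C)C`, an open-chain ketone with a dimethylboron group on its other oxygen. Two bonds are new there: C3-C4 links the enolate carbon to the aldehyde carbon, and B2-O8 links boron to the aldehyde oxygen. O5-B2 is gone. C7-O5 rises to a double bond, and O5 is now the ketone oxygen. C3-C7 drops to a single bond, and O8-C4 drops to a single bond. C3 now bears four different groups: hydrogen, methyl, the ketone carbon C7 and the methylene carbon C4. The drawing gives this new stereocentre a defined configuration. O8 now stands between C4 and B2.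

Each reaction energy is taken between the separate, relaxed molecules of the two sides; electronic energies in the gas phase are used throughout; the two levels differ in how the energy is computed, not in the structures: the geometries are those of B3LYP-D3(BJ)/def2-SVP. This step's reaction energy is -35.8 kcal/mol at M06-2X/def2-TZVP and -36.4 kcal/mol at ωB97M-V/def2-TZVP; the shift is -0.6 kcal/mol. In this class, with 54 steps counted, shifts run from -1.0 kcal/mol to -0.2 kcal/mol in eight cases of ten, with a median of -0.7 kcal/mol; this step is among those counted and lies inside that span. For a further step in this class, take 0.7 kcal/mol off the value at M06-2X/def2-TZVP, and the result estimates that step's reaction energy at ωB97M-V/def2-TZVP, with a margin of 0.5 kcal/mol, that span's farthest reach from its median; that margin is on the change of level alone. This step by the rule: -35.8 kcal/mol less 0.7 kcal/mol comes to -36.5 kcal/mol; at ωB97M-V/def2-TZVP the calculation gives -36.4 kcal/mol; the difference, 0.1 kcal/mol, is inside the margin.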